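Look at this drawing, class, with no computer at hand: `CS(=O)(=O)[N:9]=[N+:5]=[N-:6].COC(=O)[CH:7]=[CH2:3]>>COC(=O)[C@H:7]1[N:6]=[N:5][N:9](S(C)(=O)=O)[CH2:3]1`. The forecaster thought that the sulfonyl group would make the azide strongly electrophilic. The step drawn here, read from left to right, is a 1,3-dipolar cycloaddition of an azide to an alkene. Partner A is `CS(=O)(=O)[N:9]=[N+:5]=[N-:6]`, which bears N5, N6 and N9, and partner B is `[CH2:3]=[CH:7]C(=O)OC`, which bears C3 and C7.

Now read the labels with me. N9 carries the sulfonyl group, N5 stands in the middle of the azide chain and N6 stands at its free end. C3 is the methylene end of the alkene, and C7 carries the ester group. What has to happen? N9-C3 forms, N6-C7 forms, and a ring of five atoms closes. C3-C7 drops to a single bond, and N9-N5 drops to a single bond as well.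

What did the forecaster make of that? It reasoned that the filled orbital of the alkene would feed the vacant orbital of the azide. It expected that interaction to be largest at C3 and N9, but it was mistaken about N9, since an azide's vacant orbital is larger at the free end, N6. The forecaster expected C7 to be less nucleophilic with the ester on it. It expected the barrier to sit somewhat below that of an unactivated azide and alkene. The forecaster reasoned that the step should be appreciably exothermic, and that its transition state should lie early. The forecaster guessed one figure for the barrier and one length for each forming bond.

Now you open the calculation. How many stages are there? The path runs in one stage, through a saddle point with a single imaginary frequency of 394i cm-1.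

Where do the two new bonds stand at that saddle point? Take the bond to N9 to begin with. The optimised structure has an N9-C3 distance of 2.03 Å at the transition state. The forecast of 2.15 Å for N9-C3 came out 0.12 Å too long, which counts as a hit. Now turn to the bond at the ester carbon, where the same structure has an N6-C7 distance of 2.25 Å. The forecast of 2.45 Å for N6-C7 came out 0.20 Å too long. Where do those bonds end up? The closed ring has an N9-C3 distance of 1.48 Å at the product end of the path and an N6-C7 distance of 1.50 Å. And what does the motion across the saddle look like? Of the stretching of the two forming bonds in the imaginary mode, N9-C3 makes up 48%.

Next come bond orders, and you need one convention for them: charges are IAO charges and bond orders are Wiberg bond orders in the IAO basis, at B3LYP-D3(BJ)/def2-SVP. The saddle point has an N9-C3 bond order of 0.40 at the transition state and an N6-C7 bond order of 0.32. Along the azide chain you find an N9-N5 bond order of 1.37 and an N5-N6 bond order of 2.16, and between the alkene carbons you find a C3-C7 bond order of 1.49. How far have the new bonds come? N9-C3 has covered 42% of the way to its product bond order, and N6-C7 has covered 33% of the way to its product bond order. The two forming bonds have made 37% of their change in bond order on average. So where on the path does the saddle point lie? The blind forecast that the transition state would be early holds: this is an early transition state.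

What about the charges at the two nitrogen ends? N9 starts with a charge of -0.50 e on N9 at the reactant end of the path and reaches a charge of -0.41 e on N9 at the transition state. N6 starts with a charge of -0.15 e on N6 at the reactant end of the path and reaches a charge of -0.11 e on N6 at the transition state.

Now for energies, and here is how to read them: unless the sentence names something else, read every energy as electronic energy with zero-point energy at ωB97M-V/def2-TZVP on geometries from B3LYP-D3(BJ)/def2-SVP in the gas phase and every barrier as measured from the separated molecules. Over the whole step, the calculation arrives at a reaction energy of -22.5 kcal/mol at ωB97M-V/def2-TZVP//B3LYP-D3(BJ)/def2-SVP in the gas phase, in electronic energy with zero-point energy, between the separate, relaxed molecules of the two sides. What does it cost to bring the partners to the saddle point? Split that cost into its parts. The 25.3 kcal/mol of electronic energy to distort partner A, the 6.7 kcal/mol of electronic energy to distort partner B and the electronic interaction energy of -23.7 kcal/mol between them add up to the barrier of 8.3 kcal/mol in electronic energy above the separated molecules at B3LYP-D3(BJ)/def2-SVP in the gas phase. And the figure for the climb itself? The calculation reaches a 17.0 kcal/mol barrier at ωB97M-V/def2-TZVP//B3LYP-D3(BJ)/def2-SVP in the gas phase, in electronic energy with zero-point energy, above the separated molecules. The blind forecast of 19.5 kcal/mol for the barrier in electronic energy with zero-point energy above the separated molecules at ωB97M-V/def2-TZVP//B3LYP-D3(BJ)/def2-SVP in the gas phase came out 2.5 kcal/mol too high.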